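Seeing `C[C:5](C)([CH3:4])[O:1][OH:3]` on one side and `C[C:5](C)=[O+:1][O-:3]` with methane on the other, the forecaster thought of a methyl group leaving while a hydrogen crosses over to it. The drawn structures say which bonds are involved: C5-C4 breaks, O3-H3 breaks, and C4-H3 forms. The labelled reaction is `C[C:5](C)([O:1][OH:3])[CH3:4]>>C[C:5](C)=[O+:1][O-:3].[CH4:4]`.

How high would the climb be? The forecaster reasoned that cutting a single bond between two saturated carbons should be costly. It reasoned further that the hydrogen would have to leave a fairly strong bond to oxygen. The forecaster judged the oxygen-bearing product to be much less stable than the starting hydroperoxide, so it expected a barrier lying well above the products. Where would the saddle point lie? The forecaster argued that a step costing this much energy should have a transition state resembling the products, and it therefore guessed a late one. For the travelling hydrogen, the forecaster pictured both distances as intermediate, and it expected the hydrogen to stand somewhat closer to its origin than to its destination.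

What has to be known to test this? The geometry comes to hand soonest. The hydrogen starts from an O3-H3 distance of 0.97 Å at the reactant end of the path, and the optimised saddle point has an O3-H3 distance of 1.28 Å at the transition state. On that oxygen-side distance, the forecast of 1.28 Å for O3-H3 was exactly right, which counts as a hit. What about the carbon side of the transfer? There the saddle point shows a C4-H3 distance of 1.35 Å, against a C4-H3 distance of 1.10 Å at the product end of the path. The blind forecast of 1.40 Å for C4-H3 at the transition state was 0.05 Å too long, which counts as a hit. The carbon skeleton must also be asked about. The calculation finds a C5-C4 distance of 1.53 Å at the reactant end of the path and then a C5-C4 distance of 2.27 Å at the transition state. Is this stationary point a true saddle point, and what moves in it? It has a single imaginary frequency of 1394i cm-1. Within that mode, C4-H3 makes up 50% of the stretching of the three forming and breaking bonds in the imaginary mode, O3-H3 makes up 49% of the stretching of the three forming and breaking bonds in the imaginary mode, and C5-C4 makes up 1% of the stretching of the three forming and breaking bonds in the imaginary mode.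

Now the energy, which needs a convention before any value means anything: the level is ωB97M-V/def2-TZVP//B3LYP-D3(BJ)/def2-SVP in the gas phase and the energies are given in electronic energy, unless something else is named; a barrier is counted from the minimum at the reactant end of the path. How much does the answer depend on the method? With the geometry method itself one obtains a barrier of 64.5 kcal/mol in electronic energy above the minimum at the reactant end of the path at B3LYP-D3(BJ)/def2-SVP in the gas phase. A second functional yields a barrier of 70.9 kcal/mol in electronic energy above the minimum at the reactant end of the path at M06-2X/def2-TZVP//B3LYP-D3(BJ)/def2-SVP in the gas phase. The value to be judged is a barrier of 69.6 kcal/mol in electronic energy above the minimum at the reactant end of the path at ωB97M-V/def2-TZVP//B3LYP-D3(BJ)/def2-SVP in the gas phase. Set against it, the blind forecast of 62.0 kcal/mol for the barrier in electronic energy above the minimum at the reactant end of the path at ωB97M-V/def2-TZVP//B3LYP-D3(BJ)/def2-SVP in the gas phase was 7.6 kcal/mol too low. The far side of the path is given by a reaction energy of 37.0 kcal/mol in electronic energy between the minima at the two ends of the path at ωB97M-V/def2-TZVP//B3LYP-D3(BJ)/def2-SVP in the gas phase.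

The remaining question is how far each bond has come at the saddle point, and distances alone do not say that. A definition is required: bond orders are Wiberg bond orders in the IAO basis and charges are IAO charges, at B3LYP-D3(BJ)/def2-SVP. For the hydrogen transfer, O3-H3 stands at 53% of its change in bond order at the transition state, and C4-H3 stands at 51% of its change in bond order. For the carbon skeleton, C5-C4 stands at 65% of its change in bond order. Over the set, on average the three forming and breaking bonds stand at 56% of their change in bond order. As to where that places the saddle point on the path, the blind forecast that the transition state would be late does not hold: the transition state is central.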